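What differs between the hydrogen member and the acetyl member of this ring-forming reaction, and what else changes along with the barrier across the whole group?

Let us set those two side by side and read them slowly. The hydrogen member runs `C[N+:3](=[CH2:5])[CH2-:1].C[CH:7]=[CH2:8]>>C[N:3]1[CH2:5][CH2:8][C@H:7](C)[CH2:1]1`, and the acetyl member runs `C/[N+:3]([CH2-:1])=[CH:5]/[C:2](C)=O.C[CH:7]=[CH2:8]>>C[N:3]1[CH2:1][C@@H:7](C)[CH2:8][C@@H:5]1[C:2](C)=O`.

Follow the labels through both drawings. The dipole is a chain of three atoms, C1, N3 and C5, with a formal minus charge on C1, a formal plus charge on N3 and a methyl group on N3. The alkene, `[CH2:8]=[CH:7]C`, brings C7, which carries a methyl group, and C8, its methylene end. Two bonds form, C5-C8 and C1-C7, and C8-C7 and N3-C5 each drop to a single bond. As drawn, no atom leaves, and both formal charges are gone from the product. The product holds a ring of five atoms, which you can walk around as C1, N3, C5, C8 and C7. C8 now stands between C5 and C7, and C1 stands between N3 and C7.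

Now the difference between the members. In the hydrogen member, C5 is a plain methylene, as in `[CH2:5]=[N+:3]([CH2-:1])C`. In the acetyl member, C5 carries one hydrogen and the acetyl group, as in `C/[N+:3]([CH2-:1])=[CH:5]/[C:2](C)=O`, and that group is joined to C5 through its carbonyl carbon, C2. Its product is `C[C:2](=O)[C@H:5]1[CH2:8][C@H:7](C)[CH2:1][N:3]1C`, where C5 has become a ring carbon bearing the acetyl group. Three more members vary the same position: the 4-fluorophenyl member, `[CH2-]/[N+](C)=C\c1ccc(F)cc1`; the ethyl member, `[CH2-]/[N+](C)=C\CC`; and the methyl member, `[CH2-]/[N+](C)=C\C`.

So the group that varies stands directly on a reacting atom. C5 takes up the new bond to C8, while C1, the other reacting end of the dipole, lies two bonds away through N3. You can sort the members by the atom that links the group to C5. The hydrogen member has only hydrogen there. The ethyl and methyl members have a saturated carbon. The acetyl and 4-fluorophenyl members have an unsaturated carbon, a carbonyl carbon in the one and a ring carbon of the benzene ring in the other.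

That is all the drawings give us, and it leaves three questions open. How high is the barrier in each member? Which other quantity changes from member to member along with it? And how far have the two new bonds come at the saddle point?

Take the barriers to begin with, after one convention. What follows is electronic energy at ωB97M-V/def2-TZVP on geometries from B3LYP-D3(BJ)/def2-SVP in the gas phase, with each barrier counted from the separated molecules, wherever nothing else is named. The members are compared by their endo transition states, and the exo ones are left out. In rising order of the barrier in electronic energy above the separated molecules at ωB97M-V/def2-TZVP//B3LYP-D3(BJ)/def2-SVP in the gas phase: the hydrogen member, 1.0 kcal/mol; the 4-fluorophenyl member, 3.2 kcal/mol, and the ethyl member, 3.3 kcal/mol, and the methyl member, 3.4 kcal/mol, about the same; the acetyl member, 7.4 kcal/mol. The group as a whole spans a range of 6.4 kcal/mol between the lowest and the highest value of the barrier in electronic energy above the separated molecules at ωB97M-V/def2-TZVP//B3LYP-D3(BJ)/def2-SVP in the gas phase in the series.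

Now the reaction energies. In rising order of the reaction energy in electronic energy between the separate, relaxed molecules of the two sides at ωB97M-V/def2-TZVP//B3LYP-D3(BJ)/def2-SVP in the gas phase: the hydrogen member, -73.4 kcal/mol; the 4-fluorophenyl member, -72.1 kcal/mol, and the ethyl member, -71.2 kcal/mol, and the methyl member, -71.1 kcal/mol, about the same; the acetyl member, -56.8 kcal/mol. Does the reaction energy go along with the barrier here?

Among the five members, in every pair that differs in both, the lower barrier in electronic energy above the separated molecules at ωB97M-V/def2-TZVP//B3LYP-D3(BJ)/def2-SVP in the gas phase goes with the lower reaction energy between the separate, relaxed molecules of the two sides.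

Next comes the saddle point itself, and one more convention for what we read there. The bond orders are of Wiberg's kind, in the IAO basis, at B3LYP-D3(BJ)/def2-SVP. Where on the path does the saddle point stand? The transition state is early in all five members.

Two new bonds are forming at that point, and each can be measured on its own. In the pair we started from, C5-C8 at the transition state of the hydrogen member, 2.50 Å, and C1-C7, 2.47 Å, are about the same, and C5-C8 at the transition state of the acetyl member, 2.50 Å, is longer than C1-C7, 2.21 Å. Turn to the member with the benzene ring: C5-C8 at the transition state of the 4-fluorophenyl member, 2.48 Å, is longer than C1-C7, 2.35 Å. The two members with a saturated carbon on C5 come next: C5-C8 at the transition state of the ethyl member, 2.46 Å, and C1-C7, 2.48 Å, are about the same, and C5-C8 at the transition state of the methyl member, 2.45 Å, and C1-C7, 2.46 Å, are about the same.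

Now line up the bond at the far end of the dipole across all five. In rising order of the length of C1-C7 at the transition state: the acetyl member, 2.21 Å; the 4-fluorophenyl member, 2.35 Å; the methyl member, 2.46 Å, and the hydrogen member, 2.47 Å, and the ethyl member, 2.48 Å, about the same. Does the C1-C7 distance go along with the barrier here?

Among the five members, in every pair that differs in both, the lower barrier in electronic energy above the separated molecules at ωB97M-V/def2-TZVP//B3LYP-D3(BJ)/def2-SVP in the gas phase goes with the longer C1-C7 distance at the transition state; in two further pairs the barrier differs though that distance does not.

Now the other new bond, the one that forms at the carbon bearing the group. Does the C5-C8 distance go along with the barrier here?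

Among the five members, in two of the four pairs that differ in both, the lower barrier in electronic energy above the separated molecules at ωB97M-V/def2-TZVP//B3LYP-D3(BJ)/def2-SVP in the gas phase goes with the shorter C5-C8 distance at the transition state, in the other two with the longer: the two do not go one way together; in three further pairs the barrier differs though that distance does not.

Length is one measure of a new bond, and bond order is another. What share of its change in bond order has C1-C7 made at the saddle point? In rising order of the share of its change in bond order that C1-C7 has made at the transition state: the hydrogen member, 23%, and the ethyl member, 24%, and the methyl member, 26%, and the 4-fluorophenyl member, 28%, about the same; the acetyl member, 36%. And C5-C8? C5-C8 stands at 22% of its change in bond order at the transition state of the hydrogen member, and C5-C8 stands at 24% of its change in bond order at the transition state of the acetyl member. Among the other three, C5-C8 stands at 25% of its change in bond order at the transition state of the 4-fluorophenyl member, C5-C8 stands at 24% of its change in bond order at the transition state of the ethyl member, and C5-C8 stands at 26% of its change in bond order at the transition state of the methyl member.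

Finally, hold the two bonds against each other inside a single member. At the transition state of the hydrogen member, C1-C7 and C5-C8 are about equally far along, and C1-C7 and C5-C8 are about equally far along at the transition state of the 4-fluorophenyl member. For the two members with a saturated carbon on C5, C5-C8 and C1-C7 are about equally far along at the transition state of the ethyl member, and at the transition state of the methyl member, C1-C7 and C5-C8 are about equally far along.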